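The reaction `C[C:5]([CH:6]=[CH2:8])=[CH2:9].COC(=O)[C:2](F)=[CH2:7]>>COC(=O)[C@@:2]1(F)[CH2:8][CH:6]=[C:5](C)[CH2:9][CH2:7]1` asks for two new bonds, C8-C2 and C9-C7. C8-C6, C5-C9 and C2-C7 each drop to a single bond, and C6-C5 rises to a double bond. As drawn, from left to right, this step is a Diels-Alder reaction. C2 carries the fluorine and the ester group, C5 carries the methyl group, and the product `COC(=O)[C@@]1(F)CC=C(C)CC1` holds a six-membered ring. At the transition state the reacting atoms form a ring of six atoms, and its shape is endo, with the ester carbonyl group s-cis to the C2-C7 double bond. How high does this saddle point stand above the starting molecules? Is that height one number, or does it depend on the kind of energy, the level of theory and the medium?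

One setting has to be fixed before any energy is quoted. The setting, unless another is named: electronic energy, ωB97M-V/def2-TZVP//B3LYP-D3(BJ)/def2-SVP, the gas phase, with a barrier measured from the separated molecules. The calculation gives a barrier of 18.9 kcal/mol at ωB97M-V/def2-TZVP//B3LYP-D3(BJ)/def2-SVP in the gas phase, in electronic energy, above the separated molecules.

The kinds of energy come next, beginning from this bare electronic value. Zero-point energy is the vibrational energy that a molecule retains in its lowest vibrational state. With that term included, the saddle point stands at a barrier of 20.2 kcal/mol at ωB97M-V/def2-TZVP//B3LYP-D3(BJ)/def2-SVP in the gas phase, in electronic energy with zero-point energy, above the separated molecules. The same comparison on the geometry's own level reads as a shift: the barrier, counted from the separated molecules, rises by 1.3 kcal/mol when electronic energy with zero-point energy takes the place of electronic energy at B3LYP-D3(BJ)/def2-SVP in the gas phase. Enthalpy brings a barrier of 19.6 kcal/mol at ωB97M-V/def2-TZVP//B3LYP-D3(BJ)/def2-SVP in the gas phase, in enthalpy, above the separated molecules. On the geometry's own level, the barrier, counted from the separated molecules, moves by 0.7 kcal/mol when enthalpy takes the place of electronic energy at B3LYP-D3(BJ)/def2-SVP in the gas phase: the two values count as about the same. The step to free energy yields a barrier of 33.2 kcal/mol at ωB97M-V/def2-TZVP//B3LYP-D3(BJ)/def2-SVP in the gas phase, in free energy (harmonic, 1 atm), above the separated molecules. Its counterpart on the geometry's own level is a shift as well: the barrier, counted from the separated molecules, rises by 14.3 kcal/mol when free energy (harmonic, 1 atm) takes the place of electronic energy at B3LYP-D3(BJ)/def2-SVP in the gas phase. Treating the low modes differently gives a barrier of 33.7 kcal/mol at ωB97M-V/def2-TZVP//B3LYP-D3(BJ)/def2-SVP in the gas phase, in free energy (low modes after Grimme, 1 atm), above the separated molecules. A new standard state then gives a barrier of 31.3 kcal/mol at ωB97M-V/def2-TZVP//B3LYP-D3(BJ)/def2-SVP in the gas phase, in free energy (harmonic, 1 M), above the separated molecules. With both choices made, the calculation arrives at a barrier of 31.8 kcal/mol at ωB97M-V/def2-TZVP//B3LYP-D3(BJ)/def2-SVP in the gas phase, in free energy (low modes after Grimme, 1 M), above the separated molecules.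

What happens when the structures stay and the method is exchanged? On the geometries optimised at B3LYP-D3(BJ)/def2-SVP, the saddle point's and those of the minima on both sides, the barrier in electronic energy above the separated molecules in the gas phase comes to 11.1 kcal/mol at B3LYP-D3(BJ)/def2-SVP, 16.1 kcal/mol at M06-2X/6-311+G(d,p), 9.3 kcal/mol at PBE0-D3(BJ)/def2-SVP, 15.4 kcal/mol at ωB97X-D/def2-SVP and 18.9 kcal/mol at ωB97M-V/def2-TZVP. For the first alternative, from B3LYP-D3(BJ)/def2-SVP to M06-2X/6-311+G(d,p)//B3LYP-D3(BJ)/def2-SVP the barrier, counted from the separated molecules, rises by 5.0 kcal/mol; both barriers are in electronic energy in the gas phase. For the second alternative, from B3LYP-D3(BJ)/def2-SVP to PBE0-D3(BJ)/def2-SVP//B3LYP-D3(BJ)/def2-SVP the barrier, counted from the separated molecules, falls by 1.8 kcal/mol; both barriers are in electronic energy in the gas phase. For the third, from B3LYP-D3(BJ)/def2-SVP to ωB97X-D/def2-SVP//B3LYP-D3(BJ)/def2-SVP the barrier, counted from the separated molecules, rises by 4.3 kcal/mol; both barriers are in electronic energy in the gas phase.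

Continuum solvent enters last, with two models for each of two solvents. Here, the barrier, counted from the separated molecules, moves by 0.0 kcal/mol on the way from the gas phase into a conductor-like polarizable continuum model of toluene, at B3LYP-D3(BJ)/def2-SVP, in electronic energy: the two values count as about the same. Next, the barrier, counted from the separated molecules, moves by 0.3 kcal/mol on the way from the gas phase into the SMD (solvation model based on density) continuum model of toluene, at B3LYP-D3(BJ)/def2-SVP, in electronic energy: the two values count as about the same. Then, the barrier, counted from the separated molecules, moves by 0.1 kcal/mol on the way from the gas phase into a conductor-like polarizable continuum model of acetonitrile, at B3LYP-D3(BJ)/def2-SVP, in electronic energy: the two values count as about the same. Finally, the barrier, counted from the separated molecules, moves by 0.7 kcal/mol on the way from the gas phase into the SMD (solvation model based on density) continuum model of acetonitrile, at B3LYP-D3(BJ)/def2-SVP, in electronic energy: the two values count as about the same.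

Where does the step lead? The ring closure has a -39.1 kcal/mol reaction energy at B3LYP-D3(BJ)/def2-SVP in the gas phase, in electronic energy, between the minima at the two ends of the path. The step has a -42.5 kcal/mol reaction energy at ωB97M-V/def2-TZVP//B3LYP-D3(BJ)/def2-SVP in the gas phase, in electronic energy, between the minima at the two ends of the path.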